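`[H]/N=[C:5](/[C:7](=C)[C:2](C)=O)[NH2:9]`

Take the one molecule on the left and read its groups: C5 carries the amino group of N9 and an imino group, and beside it stands C7, which carries a methylene end and an acetyl group with C2 as its carbonyl carbon: `[H]/N=[C:5](/[C:7](=C)[C:2](C)=O)[NH2:9]>>C[C:2](=O)[NH2:9].C=[C:7]=[C:5]=N`. A carbon-nitrogen bond forms, a carbon-carbon bond breaks, a carbon-nitrogen bond breaks and a carbon-carbon single bond becomes a double bond: this step and the other members of its class, steps that start from one molecule, taken from two public data sets and computed anew, share this pattern of bonds. The sorting looks at the changing bonds and at which of them share an atom, at nothing beyond in the molecule; the members hold up to 10 non-hydrogen atoms.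

Which atoms take part, then? You need four: C2, C5, C7 and N9. What does the drawing ask of them? On the reactant side, N9 is bonded to C5 and has no bond to C2. C2-N9 forms, and that new bond gives the carbonyl carbon a nitrogen neighbour. C2-C7 breaks, and C5-N9 breaks as well. C5-C7 rises to a double bond. At the saddle point the reacting atoms form a ring of four atoms. What comes out of the step? You get two molecules. One is acetamide, where C2 now bears the amino group of N9. The other is an open chain of three cumulated double bonds, where C7 now has double bonds on both sides, and C5 joins it to the imino nitrogen.

Electronic energies in the gas phase, barriers from the minimum at the reactant end of the path; both levels on geometries from B3LYP-D3(BJ)/def2-SVP. Between B3LYP-D3(BJ)/def2-SVP and ωB97M-V/def2-TZVP this step's barrier moves by +2.1 kcal/mol: from 74.9 kcal/mol to 77.0 kcal/mol. Its class, 419 steps computed alike, has a median of +3.8 kcal/mol for that change, with eight of ten from +0.7 kcal/mol to +7.7 kcal/mol: this step lies inside that span. The class's median move, +3.8 kcal/mol, is smaller than the allowance, so it is the allowance that counts; the barrier at ωB97M-V/def2-TZVP of a next step computed alike is estimated by its barrier at B3LYP-D3(BJ)/def2-SVP with the class's median added, give or take 3.9 kcal/mol: it held in eight of ten or more of these steps. 2.1 kcal/mol is this step's miss with nothing added, 1.7 kcal/mol its miss with the median added (74.9 kcal/mol gives 78.7 kcal/mol, against 77.0 kcal/mol at ωB97M-V/def2-TZVP); the second is within the allowance. This step is one of the 419 steps counted.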